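`CC(=O)[N-:1][N+:3](C)=[CH2:2].O=[N+]([O-])[CH:4]=[CH2:7]>>CC(=O)[N:1]1[N:3](C)[CH2:2][C@H:4]([N+](=O)[O-])[CH2:7]1`

`CC(=O)[N-:1][N+:3](C)=[CH2:2].C[CH:4]=[CH2:7]>>CC(=O)[N:1]1[N:3](C)[CH2:2][C@@H:4](C)[CH2:7]1`

Each of the two reactions drawn here, read from left to right, is a 1,3-dipolar cycloaddition of an azomethine imine to an alkene.

The one thing that changes between the two drawings is the group on C4: the nitro member carries a nitro group there, the methyl member a methyl group. The partner on the left is the same molecule in both, an azomethine imine. Its N1 bears the negative charge and an acetyl group; its N3 bears the positive charge and a methyl group, and is double-bonded to the methylene carbon C2. The alkene is nitroethene in the nitro member and propene in the methyl member; its double bond joins C4 to the unsubstituted methylene end, C7. In both reactions two bonds form, C2-C4 and N1-C7. C2-N3 drops to a single bond, and C4-C7 drops to a single bond. No bond is broken outright, and no atom leaves either partner. The changed group sits directly on C4, an atom that takes up one of the new bonds. Each product is a saturated five-membered ring of N1, N3, C2, C4 and C7, with the acetyl group on N1, the methyl group on N3, and the nitro or methyl group on C4, now a stereocentre.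

The geometries come from B3LYP-D3(BJ)/def2-SVP for both levels; which barrier is the lower is said only for gaps over 1.0 kcal/mol; the numbers compared are electronic energies in the gas phase; either member's barrier starts from the separated molecules.

At M06-2X/def2-TZVP one finds a barrier of 2.1 kcal/mol for the nitro member and of 14.0 kcal/mol for the methyl member; the gap is 11.9 kcal/mol, and the lower barrier is the nitro member's.

At ωB97M-V/def2-TZVP the barrier is 2.6 kcal/mol for the nitro member and 14.0 kcal/mol for the methyl member; between the two lies a gap of 11.4 kcal/mol, the nitro member being the lower.

The change from M06-2X/def2-TZVP to ωB97M-V/def2-TZVP moves the nitro member's barrier by +0.5 kcal/mol and the methyl member's by 0.0 kcal/mol; the gap between the two, counted as the methyl member's barrier less the nitro member's, changes from +11.9 kcal/mol to +11.4 kcal/mol, by 0.5 kcal/mol.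

For the 242 pairs counted in this class, which 267 reactions make up, by size, the median move is 0.7 kcal/mol for a barrier and 0.2 kcal/mol for a gap, and eight gaps of ten move by 0.4 kcal/mol or less; of the 189 pairs whose gap is called at M06-2X/def2-TZVP, the order at ωB97M-V/def2-TZVP is the same in 182, the reverse in none and too close to call in 7; the class's count takes in this pair too.

As for a further pair of this class, carry the gap over from M06-2X/def2-TZVP to ωB97M-V/def2-TZVP unchanged and allow 0.4 kcal/mol, which covers eight cases of ten; the barriers themselves move at least twice as far: 0.7 kcal/mol in the median against 0.2 kcal/mol; the 0.4 kcal/mol comes from the spread of the gaps' moves and says nothing of the error of either level.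

Here the gap moves by 0.5 kcal/mol, which is beyond the allowance of 0.4 kcal/mol; the order of the two holds, with the nitro member the lower at M06-2X/def2-TZVP as at ωB97M-V/def2-TZVP.

How often such an estimate holds was counted on some computed cases of the class; for further cases it may hold less often.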